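I read the drawing first, the way I read any scheme. Here is the step: `C[N:1]=[C:6]=NC(F)(F)F.C[C:2](=[O:7])[OH:9]>>C[NH:1]/[C:6](=N/C(F)(F)F)[O:7][C:2](C)=[O:9]`. On the left, `C[N:1]=[C:6]=NC(F)(F)F` has a methyl group on N1 and a trifluoromethyl group on the other nitrogen, with C6 sitting between the two nitrogens. Its partner `C[C:2](=[O:7])[OH:9]` is a carboxylic acid with a methyl group on C2, and C2 bears the carbonyl oxygen O7 and the hydroxyl oxygen O9, which carries H9.

Now the right side of the arrow, `C[NH:1]/[C:6](=N/C(F)(F)F)[O:7][C:2](C)=[O:9]`. H9 has moved from O9 to N1: the O9-H9 bond breaks and the N1-H9 bond forms. O7 is now tied to C6, so the C6-O7 bond forms as well. N1-C6 drops to a single bond, O7-C2 drops to a single bond, and C2-O9 rises to a double bond. As drawn, from left to right, this step is an addition of a carboxylic acid to a carbodiimide over a ring of six, giving the O-acylisourea.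

The saddle point and the minima on both sides were optimised at B3LYP-D3(BJ)/def2-SVP. Every other level here is a single point on those geometries. How high is the barrier for this one saddle point, and what number does each level put on it? And what does each level give for the energy of the step as a whole? Barriers are counted from the complex of the two partners; unless something else is named they are given in electronic energy, in the gas phase, at B3LYP-D3(BJ)/def2-SVP.

Now the barrier, level by level. The barrier in electronic energy above the complex of the two partners in the gas phase, always with the saddle point and the minima on both sides as optimised at B3LYP-D3(BJ)/def2-SVP, comes to 12.9 kcal/mol at B3LYP-D3(BJ)/def2-SVP, 13.6 kcal/mol at B3LYP-D3(BJ)/6-31G(d), 16.1 kcal/mol at M06-2X/6-311+G(d,p), 14.6 kcal/mol at M06-2X/6-31G(d), 12.8 kcal/mol at PBE0-D3(BJ)/def2-TZVP and 13.9 kcal/mol at ωB97X-D/def2-SVP.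

Next comes the energy of the whole step, with the product at the far end. The geometry's own level has a reaction energy in electronic energy between the minima at the two ends of the path at B3LYP-D3(BJ)/def2-SVP in the gas phase that comes to -16.0 kcal/mol. Next to it stands a reaction energy in electronic energy between the minima at the two ends of the path at B3LYP-D3(BJ)/6-31G(d)//B3LYP-D3(BJ)/def2-SVP in the gas phase that comes to -16.7 kcal/mol. Turning to another pair, there is a reaction energy in electronic energy between the minima at the two ends of the path at M06-2X/6-31G(d)//B3LYP-D3(BJ)/def2-SVP in the gas phase that comes to -20.1 kcal/mol, and beside it a reaction energy in electronic energy between the minima at the two ends of the path at M06-2X/6-311+G(d,p)//B3LYP-D3(BJ)/def2-SVP in the gas phase that comes to -16.8 kcal/mol. The remaining two entries are a reaction energy in electronic energy between the minima at the two ends of the path at PBE0-D3(BJ)/def2-TZVP//B3LYP-D3(BJ)/def2-SVP in the gas phase that comes to -17.8 kcal/mol and a reaction energy in electronic energy between the minima at the two ends of the path at ωB97X-D/def2-SVP//B3LYP-D3(BJ)/def2-SVP in the gas phase that comes to -19.1 kcal/mol.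

What separates each of these barriers from the one on the geometry's own level, for this saddle point alone? To begin, set against B3LYP-D3(BJ)/def2-SVP, B3LYP-D3(BJ)/6-31G(d)//B3LYP-D3(BJ)/def2-SVP moves the barrier, counted from the complex of the two partners, by 0.7 kcal/mol, which counts as about the same, both in electronic energy in the gas phase. Next, set against B3LYP-D3(BJ)/def2-SVP, M06-2X/6-31G(d)//B3LYP-D3(BJ)/def2-SVP raises the barrier, counted from the complex of the two partners, by 1.7 kcal/mol, both in electronic energy in the gas phase. Then, set against B3LYP-D3(BJ)/def2-SVP, M06-2X/6-311+G(d,p)//B3LYP-D3(BJ)/def2-SVP raises the barrier, counted from the complex of the two partners, by 3.2 kcal/mol, both in electronic energy in the gas phase. Lastly, set against B3LYP-D3(BJ)/def2-SVP, PBE0-D3(BJ)/def2-TZVP//B3LYP-D3(BJ)/def2-SVP moves the barrier, counted from the complex of the two partners, by 0.1 kcal/mol, which counts as about the same, both in electronic energy in the gas phase.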